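What sits on the reacting atoms? In `CC(=O)[CH:4]=[N+:6]=[N-:8].C[C:5]#[C:7]c1ncco1>>CC(=O)[C@H:4]1[N:6]=[N:8][C:5](C)=[C:7]1c1ncco1`, C4 carries an acetyl group and one hydrogen, C5 carries a methyl group, and C7 carries an oxazolyl ring. The drawing shows two new bonds, C4-C7 and N8-C5, closing a ring of five atoms. C4-N6 drops to a single bond, and the triple bond C7-C5 becomes a double bond. As drawn, from left to right, this step is a 1,3-dipolar cycloaddition of a diazo compound to an alkyne. The transition state in question is s-cis: the oxygen of the carbonyl group on C4 lies on the same side of its bond to C4 as the double bond C4-N6.

How high a climb, and how large a gain, can be judged from these structures alone? The forecaster reasoned that the acetyl group would pull electron density out of the dipole. The forecaster judged the alkyne to be only weakly activated by its oxazolyl ring. One would expect neither partner to be strongly polarized toward the other. The forecaster expected the bending of the linear alkyne carbons to add to the climb. The forecaster expected a clearly negative reaction energy, since two pi bonds would be traded for two new single bonds and a new ring would form. It thought the saturated ring carbon of the product would keep that gain in check.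

What must be fixed before a barrier means anything? The setting, unless another is named: electronic energy, ωB97M-V/def2-TZVP//B3LYP-D3(BJ)/def2-SVP, the gas phase, with a barrier measured from the complex of the two partners. The saddle point then stands at a 26.2 kcal/mol barrier at ωB97M-V/def2-TZVP//B3LYP-D3(BJ)/def2-SVP in the gas phase, in electronic energy, above the complex of the two partners. The blind forecast of 17.0 kcal/mol for the barrier in electronic energy above the complex of the two partners at ωB97M-V/def2-TZVP//B3LYP-D3(BJ)/def2-SVP in the gas phase lies 9.2 kcal/mol under the calculated value.

Is that the number to quote once the nuclei vibrate? Adding the vibrational ground state gives a 26.3 kcal/mol barrier at ωB97M-V/def2-TZVP//B3LYP-D3(BJ)/def2-SVP in the gas phase, in electronic energy with zero-point energy, above the complex of the two partners. Enthalpy brings a 25.3 kcal/mol barrier at ωB97M-V/def2-TZVP//B3LYP-D3(BJ)/def2-SVP in the gas phase, in enthalpy, above the complex of the two partners. The harmonic free energy comes to a 29.0 kcal/mol barrier at ωB97M-V/def2-TZVP//B3LYP-D3(BJ)/def2-SVP in the gas phase, in free energy (harmonic, 1 atm), above the complex of the two partners.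

Soft vibrations need a separate question. The treatment of low modes after Grimme gives each vibration an entropy between that of a harmonic oscillator and that of a free rotor, closer to the rotor the softer the vibration, while zero-point energy and enthalpy stay harmonic. That treatment yields a 27.9 kcal/mol barrier at ωB97M-V/def2-TZVP//B3LYP-D3(BJ)/def2-SVP in the gas phase, in free energy (low modes after Grimme, 1 atm), above the complex of the two partners. What of the standard state? The calculation arrives at a 29.0 kcal/mol barrier at ωB97M-V/def2-TZVP//B3LYP-D3(BJ)/def2-SVP in the gas phase, in free energy (harmonic, 1 M), above the complex of the two partners, and beside it stands a 27.9 kcal/mol barrier at ωB97M-V/def2-TZVP//B3LYP-D3(BJ)/def2-SVP in the gas phase, in free energy (low modes after Grimme, 1 M), above the complex of the two partners.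

How much hangs on the method? One set of structures, the saddle point and the minima on both sides as optimised at B3LYP-D3(BJ)/def2-SVP, gives a barrier in electronic energy above the complex of the two partners in the gas phase of 24.8 kcal/mol at B3LYP-D3(BJ)/def2-SVP, 28.0 kcal/mol at M06-2X/def2-TZVP, 24.2 kcal/mol at PBE0-D3(BJ)/def2-TZVP, 28.7 kcal/mol at ωB97X-D/def2-TZVP and 26.2 kcal/mol at ωB97M-V/def2-TZVP. How far does each method move from the one that made the geometries? Going from B3LYP-D3(BJ)/def2-SVP to M06-2X/def2-TZVP//B3LYP-D3(BJ)/def2-SVP, in electronic energy in the gas phase, raises the barrier, counted from the complex of the two partners, by 3.2 kcal/mol, and going from B3LYP-D3(BJ)/def2-SVP to ωB97X-D/def2-TZVP//B3LYP-D3(BJ)/def2-SVP, in electronic energy in the gas phase, raises the barrier, counted from the complex of the two partners, by 3.9 kcal/mol. Going from B3LYP-D3(BJ)/def2-SVP to PBE0-D3(BJ)/def2-TZVP//B3LYP-D3(BJ)/def2-SVP, in electronic energy in the gas phase, moves the barrier, counted from the complex of the two partners, by 0.6 kcal/mol: the two values count as about the same.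

And a surrounding medium? The barrier, counted from the complex of the two partners, moves by 0.4 kcal/mol on the way from the gas phase into a conductor-like polarizable continuum model of acetonitrile, at B3LYP-D3(BJ)/def2-SVP, in electronic energy: the two values count as about the same, and the barrier, counted from the complex of the two partners, moves by 0.9 kcal/mol on the way from the gas phase into the SMD (solvation model based on density) continuum model of acetonitrile, at B3LYP-D3(BJ)/def2-SVP, in electronic energy: the two values count as about the same. The barrier, counted from the complex of the two partners, moves by 0.2 kcal/mol on the way from the gas phase into a conductor-like polarizable continuum model of toluene, at B3LYP-D3(BJ)/def2-SVP, in electronic energy: the two values count as about the same, and the barrier, counted from the complex of the two partners, moves by 0.5 kcal/mol on the way from the gas phase into the SMD (solvation model based on density) continuum model of toluene, at B3LYP-D3(BJ)/def2-SVP, in electronic energy: the two values count as about the same.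

Where does the step lead? The path closes with a reaction energy of -37.3 kcal/mol at B3LYP-D3(BJ)/def2-SVP in the gas phase, in electronic energy, between the minima at the two ends of the path. The calculation also reports a reaction energy of -42.2 kcal/mol at ωB97M-V/def2-TZVP//B3LYP-D3(BJ)/def2-SVP in the gas phase, in electronic energy, between the minima at the two ends of the path. The blind forecast of -38.0 kcal/mol for the reaction energy in electronic energy between the minima at the two ends of the path at ωB97M-V/def2-TZVP//B3LYP-D3(BJ)/def2-SVP in the gas phase lies 4.2 kcal/mol over the calculated value.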